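`C/[C:3](C#N)=[C:8](\[OH:4])[C:7](N)=O`

Read the groups off the drawing: C3 carries a methyl group and a cyano group, C8 carries the hydroxyl oxygen O4 and the amide carbon C7, and C3 and C8 share the double bond: `C/[C:3](C#N)=[C:8](\[OH:4])[C:7](N)=O>>[H]/[O+:4]=[C-:8]/[C:3](C)(C#N)[C:7](N)=O`. A class here gathers steps in which the same bonds change; in this step a carbon-carbon bond forms, a carbon-carbon bond breaks, a carbon-oxygen single bond becomes a double bond and a carbon-carbon double bond becomes a single bond; its fellow members are steps that start from one molecule, from a public data set, recomputed here. In the steps of one class the same bonds change and the same ones share an atom; the members have at most 10 non-hydrogen atoms.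

The reactant is an enol and a primary amide in one molecule, with no formal charges drawn. C7 bears the carbonyl oxygen and the amino group, and it is attached to C8, the enol carbon that holds O4. Neither C3 nor C8 bears a hydrogen; O4 bears one. Now the changes. C7-C3 forms and C8-C7 breaks, so the amide group ends on C3. C8-C3 drops to a single bond, and C8-O4 rises to a double bond. At the saddle point C3, C7 and C8 make a three-membered ring, with O4 outside it. In the product C3 has four carbon neighbours: the methyl carbon, the cyano carbon, C7 and C8. C8 now has two neighbours, C3 and O4, and is drawn with a formal minus charge, while O4, with its hydrogen, is drawn with a formal plus charge.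

Gas phase, electronic energies, barriers from the minimum at the reactant end of the path; the geometries come from B3LYP-D3(BJ)/def2-SVP. At B3LYP-D3(BJ)/def2-SVP this step's barrier is 77.9 kcal/mol, at ωB97M-V/def2-TZVP 74.7 kcal/mol: a move by -3.2 kcal/mol. In its class, 73 steps computed alike, the same change comes to -2.7 kcal/mol in the median and to between -4.4 kcal/mol and -0.3 kcal/mol in eight of ten: this step lies inside that span. The barrier at B3LYP-D3(BJ)/def2-SVP with the class's median added came within 2.4 kcal/mol of the barrier at ωB97M-V/def2-TZVP in eight of ten or more of these steps: allow for as much on a next step of the class. If nothing is added, this step's barrier at B3LYP-D3(BJ)/def2-SVP is 3.2 kcal/mol off the one at ωB97M-V/def2-TZVP; the class's median added gives a sum of 75.2 kcal/mol, 0.5 kcal/mol away: within the allowance. This step is itself among the 73 steps counted.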